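The bonds to be made and broken are named by the labels of `CC1(C)OCO[C:7]1=[O:5].[H][H]>>CC1(C)OCO[CH:7]1[OH:5]`, with the unlabelled atoms of dihydrogen called Ha and Hb: C7-Ha and O5-Hb form, and Hb-Ha breaks. Steps of two public data sets, computed anew, with the same pattern of forming, breaking and order-changing bonds between the same elements make up its class.

The cyclic ester `CC1(C)OCO[C:7]1=[O:5]` has a five-membered ring of three carbons and two oxygens. Going round that ring from C7, one meets a ring oxygen, a methylene carbon, a further ring oxygen and a quaternary carbon that carries two methyl groups and is bonded to C7. C7 is the carbonyl carbon of the ester. It carries O5 by a double bond, and its two other neighbours are a ring oxygen and the quaternary carbon. C7 bears no hydrogen in this reactant, and O5 is bonded to C7 alone. The other reactant, `[H][H]`, is dihydrogen: Ha and Hb are joined to each other and to nothing else. Both reactants are neutral, and no formal charge is drawn on any atom on either side of the reaction. The one molecule of dihydrogen places its two atoms on the two ends of the one carbonyl group, Ha on carbon and Hb on oxygen, and the C7-O5 double bond drops to a single bond. The five-membered ring, its methylene group and its two methyl groups are drawn unchanged in the product. What is new in `CC1(C)OCO[CH:7]1[OH:5]` stands at C7: that carbon now bears Ha and a hydroxyl group, made up of O5 and Hb. At the saddle point the reacting atoms C7, O5, Hb and Ha form a ring of four atoms.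

Geometries from B3LYP-D3(BJ)/def2-SVP; on them electronic energies in the gas phase, barriers from the separated molecules. Between B3LYP/def2-SVP and B3LYP-D3(BJ)/def2-SVP this step's barrier moves by -2.3 kcal/mol: from 70.7 kcal/mol to 68.4 kcal/mol. Among the 44 steps of its class computed alike the median move is -2.2 kcal/mol; between -2.7 kcal/mol and -1.7 kcal/mol lie eight of ten: this step lies inside that span. The barrier at B3LYP/def2-SVP with the class's median added came within 0.5 kcal/mol of the barrier at B3LYP-D3(BJ)/def2-SVP in eight of ten or more of these steps: allow for as much on a next step of the class. This step's own sum, 68.5 kcal/mol, misses its barrier at B3LYP-D3(BJ)/def2-SVP by 0.1 kcal/mol: within the allowance; without the median added the miss is 2.3 kcal/mol; this step is itself among the 44 steps counted.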